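In `c1(OC[CH:1]=[CH2:2])[c:3]c(ccc1N(CC)CC)/C=C1\c2cc(OC)c(cc2C(O1)=O)OC>>CCN(CC)c1c2OC[CH:1][CH2:2][c:3]2c(/C=C2\c3cc(c(cc3C(=O)O2)OC)OC)cc1`, one bond has to form, C2-C3, and none has to break, while the C2-C1 double bond falls to a single bond. This is a six-membered ring closure by an aryl radical on an allyl group. C3 is the radical carbon of the benzene ring and carries no hydrogen. One of its ring neighbours bears the ether oxygen of the allyl group, the other the alkene chain that links the ring to the lactone. The diethylamino group stands on the ring carbon next to the oxygen-bearing one. C1 is the inner alkene carbon, attached to the methylene next to oxygen, and C2 is the terminal methylene. In the product C2 is bonded to C3, so the new ring runs through C3, the oxygen-bearing ring carbon, the oxygen, the methylene carbon, C1 and C2, and the open valence sits on C1.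

How close are C2 and C3 at the saddle? How far has C2-C1 stretched there from the double bond of the reactant? The drawn double bond appears with C2-C1 of length 1.32 Å at the reactant end. The forming bond appears with C2-C3 of length 2.34 Å at the saddle point, beside C2-C1 at 1.34 Å at the transition state. The ring-closed structure has a C2-C3 separation of 1.51 Å at the product end of the path and C2-C1 measuring 1.48 Å at the end of the path.

How high is the barrier, and what is the energy of the step as a whole? The origin of the energies and geometries is the neural network potential OrbMol v2. For the energies, numbers mean gas-phase free energy (low modes treated after Grimme, 1 atm and 298 K), counted from the path's first minimum. The ring closure has a barrier of 7.5 kcal/mol. The step as a whole has a reaction energy that comes to -37.1 kcal/mol from one end of the path to the other. The path started from one initial conformer. The potential imitates ωB97M-V in def2-TZVPD.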